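Two molecules meet in `O=C(c1ccc([C:5]#[N+:7][S-:2])cc1)C(F)(F)F.N#C[C:1]#[C:6]C#N>>N#C[c:1]1[c:5](-c2ccc(C(=O)C(F)(F)F)cc2)[n:7][s:2][c:6]1C#N`. C5 carries a benzene ring, and a trifluoroacetyl group stands para to C5 on that ring. C5 is triply bonded to N7, which bears a formal positive charge, and S2, at the end of this chain of three atoms, bears a formal negative charge. In the other molecule, C1 and C6 are triply bonded to each other, and each of them bears a cyano group.

The bonds drawn as new are C5-C1 and S2-C6. The product holds a five-membered ring of C1, C5, N7, S2 and C6. C5 keeps its benzene ring there, and C1 and C6 keep their cyano groups. The trifluoroacetyl group is drawn alike on both sides of the arrow.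

The step drawn here, read from left to right, is a 1,3-dipolar cycloaddition of a nitrile sulfide to an alkyne.

The saddle point of this step and the minima on both sides were optimised at B3LYP-D3(BJ)/def2-SVP in the gas phase. Every other level in this text is a single point on those geometries. How high is the saddle point at the level of its own geometry? Barriers are counted from the separated molecules; unless something else is named they are given in electronic energy, in the gas phase, at B3LYP-D3(BJ)/def2-SVP. The step has a barrier in electronic energy above the separated molecules at B3LYP-D3(BJ)/def2-SVP in the gas phase that comes to 3.3 kcal/mol.

What do the single points give for this same saddle point? One of them yields a barrier in electronic energy above the separated molecules at M06-2X/6-311+G(d,p)//B3LYP-D3(BJ)/def2-SVP in the gas phase that comes to 6.0 kcal/mol. The other yields a barrier in electronic energy above the separated molecules at ωB97M-V/def2-TZVP//B3LYP-D3(BJ)/def2-SVP in the gas phase that comes to 4.3 kcal/mol.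

What is the energy of the whole step, from the two separate molecules to the product? The optimised structures give a -76.2 kcal/mol reaction energy in electronic energy between the separate, relaxed molecules of the two sides at B3LYP-D3(BJ)/def2-SVP in the gas phase. The single point taken up next gives a -79.5 kcal/mol reaction energy in electronic energy between the separate, relaxed molecules of the two sides at M06-2X/6-311+G(d,p)//B3LYP-D3(BJ)/def2-SVP in the gas phase. The remaining one gives a -88.8 kcal/mol reaction energy in electronic energy between the separate, relaxed molecules of the two sides at ωB97M-V/def2-TZVP//B3LYP-D3(BJ)/def2-SVP in the gas phase.

How large is the shift in the barrier from the geometry's own level to each single point? Taking the levels in the same order, in electronic energy in the gas phase, the change from B3LYP-D3(BJ)/def2-SVP to M06-2X/6-311+G(d,p)//B3LYP-D3(BJ)/def2-SVP raises the barrier, counted from the separated molecules, by 2.8 kcal/mol. For the remaining level, in electronic energy in the gas phase, the change from B3LYP-D3(BJ)/def2-SVP to ωB97M-V/def2-TZVP//B3LYP-D3(BJ)/def2-SVP raises the barrier, counted from the separated molecules, by 1.1 kcal/mol.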